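`CC[C:4](C(=[OH+])/[CH:5]=[CH:9]/F)=[CH2:3]`

Bonds to make and break, by label: C3-C9, C3-C4 and C5-C9, in this reaction: `CC[C:4](C(=[OH+])/[CH:5]=[CH:9]/F)=[CH2:3]>>CC[C+:4]1C(O)=[CH:5][C@H:9](F)[CH2:3]1`. The step drawn here, read from left to right, is a Nazarov cyclisation.

Start with the left side. The reactant `[CH2:3]=[C:4](CC)C(=[OH+])/[CH:5]=[CH:9]/F` is a protonated ketone with one positive charge, drawn on the oxygen, which holds one hydrogen. The carbonyl carbon has no label, and it links two alkene arms. One arm is C4, a carbon with an ethyl group, double-bonded to C3, a bare methylene end. The other arm is C5, with one hydrogen, double-bonded to C9, which bears one hydrogen and the fluorine. Across C5-C9 the fluorine is drawn trans to the carbonyl carbon. The atoms that have to meet are C3 and C9, the outer ends of the two arms, and they are not bonded to each other in the reactant. C3-C9 forms, and it is the one new bond of the step. Nothing breaks outright: C3-C4 drops to a single bond, and C5-C9 drops to a single bond.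

The product `CC[C+:4]1[CH2:3][C@@H:9](F)[CH:5]=C1O` has a new five-membered carbocycle, closed by C3-C9 and made up of C3, C4, the old carbonyl carbon, C5 and C9. The positive charge is now drawn on C4, which keeps its ethyl group. The oxygen is a neutral hydroxyl group on a ring carbon that is double-bonded to C5. C3 is a ring methylene, and C9 holds the fluorine and one hydrogen as a stereocentre, drawn with one configuration.

On geometries from B3LYP-D3(BJ)/def2-SVP throughout: electronic energies in the gas phase, with barriers from the reactant at its lowest located minimum. -0.7 kcal/mol: by so much this step's barrier moves from B3LYP-D3(BJ)/def2-SVP, 17.2 kcal/mol, to B3LYP-D3(BJ)/def2-TZVP, 16.5 kcal/mol. For that change the class's median is -0.4 kcal/mol over 130 steps computed alike; eight of ten lie between -1.5 kcal/mol and +0.2 kcal/mol; this step lies inside that span. A small median move, -0.4 kcal/mol: what counts on a next step of this class computed alike is the allowance, 1.1 kcal/mol around the barrier at B3LYP-D3(BJ)/def2-SVP with the median added: it held in eight of ten or more of these steps. This step's own sum, 16.8 kcal/mol, misses its barrier at B3LYP-D3(BJ)/def2-TZVP by 0.3 kcal/mol: within the allowance; with nothing added the two barriers lie 0.7 kcal/mol apart; this step is itself among the 130 steps counted.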